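`O=[CH:2][O:8][NH:6][OH:9]`

Look at the ring in which the bonds change: at the saddle point the reacting atoms C2, O8, N6 and O9 form a ring of four. You can read the whole step from the drawing, `O=[CH:2][O:8][NH:6][OH:9]>>O=[CH:2][OH:9].[O:8]=[NH:6]`. In the reactant `O=[CH:2][O:8][NH:6][OH:9]` the formyl carbon C2 is bonded to O8, O8 to N6, and N6 carries the hydroxyl oxygen O9. What has to happen? C2-O9 forms. C2-O8 breaks, and N6-O9 breaks as well. N6-O8 rises to a double bond. What leaves the ring? Two molecules: `O=[CH:2][OH:9]`, which takes the hydroxyl group along with C2, and `[NH:6]=[O:8]`, which keeps N6 and O8.

The saddle point and the minima on both sides of it were optimised at B3LYP-D3(BJ)/def2-SVP. On those structures, single points at two further levels were added. Before any energy, you need the convention: the level is B3LYP-D3(BJ)/def2-SVP in the gas phase and the energies are given in electronic energy, unless something else is named; a barrier is counted from the minimum at the reactant end of the path.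

Now the questions. How high is the barrier of this exchange within four atoms? How does the number differ when you leave out the dispersion term and keep everything else? And what does the level with another functional and another basis set give?

Take the shifts in that order. For the level nearest in name, going from B3LYP-D3(BJ)/def2-SVP to B3LYP/def2-SVP//B3LYP-D3(BJ)/def2-SVP, in electronic energy in the gas phase, moves the barrier, counted from the minimum at the reactant end of the path, by 0.6 kcal/mol, which counts as about the same. For the other one, going from B3LYP-D3(BJ)/def2-SVP to M06-2X/def2-TZVP//B3LYP-D3(BJ)/def2-SVP, in electronic energy in the gas phase, raises the barrier, counted from the minimum at the reactant end of the path, by 7.0 kcal/mol.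

With the shifts in hand, you can read the barriers themselves, in the same order of levels: the barrier in electronic energy above the minimum at the reactant end of the path in the gas phase, always with the saddle point and the minima on both sides as optimised at B3LYP-D3(BJ)/def2-SVP, comes to 54.1 kcal/mol at B3LYP-D3(BJ)/def2-SVP, 54.7 kcal/mol at B3LYP/def2-SVP and 61.1 kcal/mol at M06-2X/def2-TZVP.

And where does the path end, relative to its start? At the geometry's own level the calculation finds a -4.0 kcal/mol reaction energy in electronic energy between the minima at the two ends of the path at B3LYP-D3(BJ)/def2-SVP in the gas phase. The single points on the same structures yield a -4.0 kcal/mol reaction energy in electronic energy between the minima at the two ends of the path at B3LYP/def2-SVP//B3LYP-D3(BJ)/def2-SVP in the gas phase. The remaining level has a -2.4 kcal/mol reaction energy in electronic energy between the minima at the two ends of the path at M06-2X/def2-TZVP//B3LYP-D3(BJ)/def2-SVP in the gas phase.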